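Let us put the step on the board, `C/[N+:3]([CH2-:6])=[CH:7]/[C:9](C)=O.N#CC[C:2]#[CH:4]>>C[N:3]1[CH2:6][CH:4]=[C:2](CC#N)[C@H:7]1[C:9](C)=O`, and read off the groups around the reacting atoms. On the left, N3 carries a methyl group and a formal positive charge. C6, next to it, is an unsubstituted methylene end with a formal negative charge. C7 is joined to N3 by a double bond, bears one hydrogen and carries an acetyl group through C9. On the alkyne, C4 is the terminal carbon with its hydrogen, and C2 carries a cyanomethyl group.

The step drawn here, read from left to right, is a 1,3-dipolar cycloaddition of an azomethine ylide to an alkyne. Partner A is `[CH2-:6]/[N+:3](C)=[CH:7]\[C:9](C)=O`, which bears N3, C6, C7 and C9, and partner B is `[CH:4]#[C:2]CC#N`, which bears C2 and C4. Two bonds form, C7-C2 and C6-C4, so a ring closes through N3. The product holds a five-membered ring. C2-C4 is drawn triple on the left and double on the right, and N3-C7 goes from double to single.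

What should we look for from the structures alone? The forecaster reasoned that C6 would be the more nucleophilic carbon of the ylide and that the acetyl group would spread charge through C7. It reasoned that attack of C6 on the terminal carbon C4 would be electronically favoured. The forecaster expected a transition state with C6-C4 shorter and further developed than C7-C2. To the forecaster, bending the alkyne would cost energy and the cyanomethyl group would activate it only weakly. The forecaster judged that the reactive ylide would offset this cost. The forecaster guessed a length for each forming bond and a height for the barrier.

Now the saddle point. The optimised structure has C7-C2 at 2.55 Å and C6-C4 at 2.28 Å at the transition state. The forecast of 2.50 Å for C7-C2 turned out 0.05 Å too short, which counts as a hit. The forecast of 2.20 Å for C6-C4 turned out 0.08 Å too short, which counts as a hit.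

For the progress of each new bond we fix our terms: by bond order is meant the Wiberg bond order in the IAO basis, by charge the IAO charge, at B3LYP-D3(BJ)/def2-SVP. C7-C2 has covered 18% of the way to its product bond order at the transition state, and C6-C4 has covered 28% of the way to its product bond order. The blind forecast that C6-C4 would be further along than C7-C2 at the transition state has the numbers leaning in its favour: they put C6-C4 ahead, though not by enough on every measure for a firm call. The two forming bonds have made 23% of their change in bond order on average at the transition state, and the transition state is early. The path has a single stage. What of the neighbouring bonds? We read a bond order of 2.59 for C2-C4 at the transition state, a bond order of 1.16 for C7-C9 and a bond order of 1.39 for C6-N3.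

Which partner gives electrons at this point? Partner A has given up 0.12 e of charge at the transition state, and partner B has taken up 0.12 e of charge at the transition state. On the orbital side, the gap from the HOMO of partner B to the LUMO of partner A at B3LYP-D3(BJ)/def2-SVP, 6.8 eV, is larger than the gap from the HOMO of partner A to the LUMO of partner B at B3LYP-D3(BJ)/def2-SVP, 5.2 eV.

What does it cost to bend each partner into shape? Before any energy goes on the board, we agree that energies are given in electronic energy at ωB97M-V/def2-TZVP//B3LYP-D3(BJ)/def2-SVP in the gas phase and a barrier is counted from the separated molecules, unless something else is named. The electronic distortion energy of partner A at B3LYP-D3(BJ)/def2-SVP in the gas phase, 8.0 kcal/mol, is smaller than that of partner B, 9.3 kcal/mol. Next to these costs we write an electronic interaction energy of -18.2 kcal/mol between the two distorted partners at the transition state at B3LYP-D3(BJ)/def2-SVP in the gas phase.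

How high is the climb, then? The calculation gives a barrier that comes to 2.8 kcal/mol in electronic energy above the separated molecules at ωB97M-V/def2-TZVP//B3LYP-D3(BJ)/def2-SVP in the gas phase. The blind forecast of 12.0 kcal/mol for the barrier in electronic energy above the separated molecules at ωB97M-V/def2-TZVP//B3LYP-D3(BJ)/def2-SVP in the gas phase turned out 9.2 kcal/mol too high. And where does the step end? It ends with a -75.8 kcal/mol reaction energy in electronic energy between the separate, relaxed molecules of the two sides at ωB97M-V/def2-TZVP//B3LYP-D3(BJ)/def2-SVP in the gas phase.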